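Question: for the endo addition of `[CH2-]/[N+](C)=C/C#N` to `C=C[N+](=O)[O-]`, follow the computed path from reactants to `CN1CC[C@@H]([N+](=O)[O-])[C@H]1C#N` and say where the transition state lies, what its barrier is, and in what order the new bonds appear.

Begin at the reactant end, where every bond is still as drawn. The labelled reaction is `C/[N+:4]([CH2-:3])=[CH:2]\C#N.O=[N+]([O-])[CH:1]=[CH2:5]>>C[N:4]1[CH2:3][CH2:5][C@@H:1]([N+](=O)[O-])[C@H:2]1C#N`. The first molecule, `C/[N+:4]([CH2-:3])=[CH:2]\C#N`, has a three-atom chain C3, N4, C2. C3 is a methylene carbon with a formal negative charge. N4 carries a methyl group and a formal positive charge. C2 is drawn with a double bond to N4 and bears the cyano group. The second molecule, `O=[N+]([O-])[CH:1]=[CH2:5]`, is an alkene. Its carbon C1 bears the nitro group, and C5 is the unsubstituted methylene end.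

Now read the product. C2 is joined to C1, and C3 is joined to C5, so a ring closes. That ring has five members as drawn, one of them nitrogen. The bookkeeping is short. C2-C1 forms. C3-C5 forms. C1-C5 and C2-N4 each drop to a single bond. In the product the nitro group on C1 and the cyano group on C2 are placed on neighbouring ring carbons.

Three things are open. Where on the path does the transition state lie? How high is it? Do the two new bonds appear at one time, or one after the other?

Two conventions are needed for the answer. For the energies, the level is B3LYP-D3(BJ)/def2-SVP in the gas phase and the energies are given in electronic energy, unless something else is named; a barrier is counted from the complex of the two partners. For the electronic quantities, the charges are IAO charges and the bond orders are of Wiberg's kind, in the IAO basis.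

The place to look is the pair of gaps between the two molecules, C2 to C1 and C3 to C5. On the question of position, the transition state comes at 15% of the stretch of the path in which the bonds change. The separations and bond orders of both contacts belong to that same point: at 15% of the stretch of the path in which the bonds change the electronic energy at B3LYP-D3(BJ)/def2-SVP in the gas phase is 0.6 kcal/mol above the complex of the two partners, with C2-C1 at 2.65 Å (bond order 0.14), C3-C5 at 2.36 Å (0.28). By the measure of bond change, judged by how far the bond changes have come, the transition state is early.

For the height, the path's own geometry level yields a barrier of 0.6 kcal/mol in electronic energy above the complex of the two partners at B3LYP-D3(BJ)/def2-SVP in the gas phase. The second level, applied to the same geometries, returns a barrier of 1.7 kcal/mol in electronic energy above the complex of the two partners at ωB97M-V/def2-TZVP//B3LYP-D3(BJ)/def2-SVP in the gas phase.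

Next, move toward the product end and look again at the same two contacts. What are their lengths and bond orders now, and where is the energy relative to the complex? In the calculation, at 73% of the stretch of the path in which the bonds change the electronic energy at B3LYP-D3(BJ)/def2-SVP in the gas phase is 21.4 kcal/mol below the complex of the two partners, with C2-C1 at 2.13 Å (bond order 0.57), C3-C5 at 1.60 Å (0.93).

What remains is the sequence. Each bond has a midpoint of its own change, and the two midpoints can be set side by side. For the bond at the methylene ends, C3-C5 reaches half of its change at 35% of the stretch of the path in which the bonds change. For the bond between the two substituted carbons, C2-C1 reaches half of its change at 65% of that stretch. Does an intermediate interrupt the ring closure? As to the form of the profile, the path runs in one stage. As to the order of the two bonds, along the path C2-C1 lags behind C3-C5.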